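`C/[C:1]([C:4]#N)=[CH:7]/[N:2](N)N`

As drawn, the carbons C1 and C7 are joined by a double bond; C1 bears a methyl group and, through its carbon C4, a cyano group, and C7 bears one hydrogen and the nitrogen N2, which itself carries two amino groups: `C/[C:1]([C:4]#N)=[CH:7]/[N:2](N)N>>C[C:1]#[CH:7].N#[C:4][N:2](N)N`. This step is classed by the bonds that change in it: a carbon-nitrogen bond forms, a carbon-carbon bond breaks, a carbon-nitrogen bond breaks and a carbon-carbon double bond becomes a triple bond; the other members are steps that start from one molecule, taken from a public data set and computed anew, that share this pattern. Of a structure only the changing bonds, and which of them have an atom in common, decide on membership; 10 non-hydrogen atoms is the largest member's size. The starting material `C/[C:1]([C:4]#N)=[CH:7]/[N:2](N)N` is a single open-chain molecule, in which the cyano carbon and the substituted nitrogen stand on adjacent carbons of the alkene. Four atoms take part in the bond changes: C1, C4, N2 and C7. C1-C4 breaks, and the cyano group leaves C1. N2-C7 breaks, and the nitrogen with its two amino groups leaves C7. N2-C4 forms, a new bond that joins the cyano carbon to that nitrogen. C1-C7 rises to a triple bond. At the saddle point the reacting atoms form a ring of four atoms, linked in the order C1, C4, N2, C7. The one molecule gives two: `[CH:7]#[C:1]C`, propyne, in which C1 now bears the methyl group alone and C7 the hydrogen alone, and `N#[C:4][N:2](N)N`, in which N2 now bears the cyano group. The two barriers are taken from the minimum at the reactant end of the path; one level serves throughout, B3LYP-D3(BJ)/def2-SVP in the gas phase, for geometries and harmonic frequencies too; in this class one molecule passes through the saddle point. The zero-point energy is the vibrational energy left at absolute zero; the saddle point's share less the starting point's is added to the electronic barrier. This step has an electronic barrier of 98.6 kcal/mol; with zero-point energy it stands at 94.8 kcal/mol: a correction of -3.8 kcal/mol. Over 50 counted steps of the class: a median correction of -2.8 kcal/mol, -3.8 kcal/mol to -2.2 kcal/mol for four in five; this step's correction lies at the lower end of that range. With only the electronic barrier of a further step in hand: take off 2.8 kcal/mol, keep 1.0 kcal/mol as margin; at least four of five counted steps lay inside. 98.6 kcal/mol less 2.8 kcal/mol leaves 95.8 kcal/mol; computed: 94.8 kcal/mol; the gap, 1.0 kcal/mol, lies inside the margin.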